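`CCOC(=O)[C:3]#[N+:5][O-:7].c1coc([C:9]#[N:4])n1`

Look at the ring of five atoms, C3, N5, O7, C9 and N4, that the reacting atoms form in this step: `CCOC(=O)[C:3]#[N+:5][O-:7].c1coc([C:9]#[N:4])n1>>CCOC(=O)[c:3]1[n:5][o:7][c:9](-c2ncco2)[n:4]1`. As drawn, from left to right, this step is a 1,3-dipolar cycloaddition of a nitrile oxide to a cyano group. Partner A is `CCOC(=O)[C:3]#[N+:5][O-:7]`, which bears C3, N5 and O7, and partner B is `[N:4]#[C:9]c1ncco1`, which bears N4 and C9.

What can you read off the drawing? C3 carries the ester group and is triply bonded to N5, which bears a formal positive charge. N5 is joined to O7, which bears a formal negative charge. On the other side, C9 carries a ring with its own oxygen and nitrogen, and it is triply bonded to N4. Two bonds form: C3-N4 and O7-C9. So here are your questions. Which of the two new bonds changes first? How far has each come at the transition state? How high is the climb to reach it, and where does the step end?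

Start with the geometry. The optimised saddle point has C3-N4 at 1.98 Å and O7-C9 at 2.36 Å at the transition state. For comparison, the calculation has a C3-N4 distance of 1.37 Å at the product end of the path and an O7-C9 distance of 1.35 Å.

Now turn to bond orders, where the charges are IAO charges and the bond orders are of Wiberg's kind, in the IAO basis, at B3LYP-D3(BJ)/def2-SVP. Which bond moves first? Along the path C3-N4 changes before O7-C9. At the saddle point you find C3-N4 with a bond order of 0.35 at the transition state and O7-C9 with a bond order of 0.17. And the bonds already in place? There the calculation has C3-N5 with a bond order of 2.03, N5-O7 with a bond order of 1.43 and N4-C9 with a bond order of 2.58. How far along the path are you? The two forming bonds have made 21% of their change in bond order on average, and this is an early transition state. How many stages are there? The path has a single stage.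

What does it cost to bend each partner into shape? Energies enter here: unless something else is named, barriers are counted from the separated molecules and given in enthalpy, in the gas phase, at ωB97M-V/def2-TZVP//B3LYP-D3(BJ)/def2-SVP. The electronic distortion energy of partner B at B3LYP-D3(BJ)/def2-SVP in the gas phase, 2.1 kcal/mol, is smaller than that of partner A, 19.4 kcal/mol. Set beside that cost, the calculation has an electronic interaction energy of -10.6 kcal/mol between the two distorted partners at the transition state at B3LYP-D3(BJ)/def2-SVP in the gas phase.

So how high is the climb? The answer is a barrier that comes to 14.7 kcal/mol in enthalpy above the separated molecules at ωB97M-V/def2-TZVP//B3LYP-D3(BJ)/def2-SVP in the gas phase. And where does the step end? Next comes a -58.5 kcal/mol reaction energy in enthalpy between the separate, relaxed molecules of the two sides at ωB97M-V/def2-TZVP//B3LYP-D3(BJ)/def2-SVP in the gas phase.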